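Notes to self on what "the barrier" means for this step. Start with the partners. In `Br[c:2]1[cH:9][cH:8]o[cH:1]1` the five-membered ring has bromine on C2; C1 stands between C2 and the ring oxygen, and C8 stands on the other side of that oxygen, next to C9. In `CCC(=O)/[CH:7]=[CH:4]\C` the double bond C7-C4 carries the propanoyl group on C7 and a methyl group on C4. The product is `CCC(=O)[C@@H:7]1[C@H:8]2O[C@H:1]([C:2](Br)=[CH:9]2)[C@@H:4]1C`. As drawn, from left to right, this step is a Diels-Alder reaction.

Two bonds form, C8-C7 and C1-C4. C7 with its propanoyl group ends up on C8, and C4 with its methyl group ends up on C1, the neighbour of the bromine carbon. C9-C2 rises to a double bond, while C8-C9, C2-C1 and C7-C4 each drop to a single bond. The product has a six-membered carbon ring through C1, C2, C9, C8, C7 and C4, bridged by the oxygen between C8 and C1.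

How high is the saddle point, then? And what happens to that number when the kind of energy changes, or when the count starts somewhere else? Every number below belongs to one and the same saddle point.

The level is ωB97M-V/def2-TZVP//B3LYP-D3(BJ)/def2-SVP in the gas phase, the energies are given in electronic energy and a barrier is counted from the separated molecules, unless something else is named. The calculation arrives at a barrier of 19.0 kcal/mol above the separated molecules, in electronic energy at ωB97M-V/def2-TZVP//B3LYP-D3(BJ)/def2-SVP in the gas phase. With the zero-point term in, the climb comes out as a barrier of 20.4 kcal/mol above the separated molecules, in electronic energy with zero-point energy at ωB97M-V/def2-TZVP//B3LYP-D3(BJ)/def2-SVP in the gas phase. The enthalpy count shows a barrier of 19.8 kcal/mol above the separated molecules, in enthalpy at ωB97M-V/def2-TZVP//B3LYP-D3(BJ)/def2-SVP in the gas phase. Free energy brings a barrier of 34.0 kcal/mol above the separated molecules, in free energy (harmonic, 1 atm) at ωB97M-V/def2-TZVP//B3LYP-D3(BJ)/def2-SVP in the gas phase.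

Next, the soft vibrations. The treatment of low modes after Grimme gives each vibration an entropy between that of a harmonic oscillator and that of a free rotor, closer to the rotor the softer the vibration, while zero-point energy and enthalpy stay harmonic. This treatment gives a barrier of 34.7 kcal/mol above the separated molecules, in free energy (low modes after Grimme, 1 atm) at ωB97M-V/def2-TZVP//B3LYP-D3(BJ)/def2-SVP in the gas phase.

Then the standard state. The harmonic treatment now gives a barrier of 32.1 kcal/mol above the separated molecules, in free energy (harmonic, 1 M) at ωB97M-V/def2-TZVP//B3LYP-D3(BJ)/def2-SVP in the gas phase. The Grimme treatment gives a barrier of 32.8 kcal/mol above the separated molecules, in free energy (low modes after Grimme, 1 M) at ωB97M-V/def2-TZVP//B3LYP-D3(BJ)/def2-SVP in the gas phase.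

Now move the zero. The two partners also form a complex, and the count can start there. The calculation has a barrier of 23.9 kcal/mol above the complex of the two partners, in electronic energy at ωB97M-V/def2-TZVP//B3LYP-D3(BJ)/def2-SVP in the gas phase. The enthalpy counterpart is a barrier of 23.5 kcal/mol above the complex of the two partners, in enthalpy at ωB97M-V/def2-TZVP//B3LYP-D3(BJ)/def2-SVP in the gas phase. The free-energy counterpart is a barrier of 27.9 kcal/mol above the complex of the two partners, in free energy (harmonic, 1 atm) at ωB97M-V/def2-TZVP//B3LYP-D3(BJ)/def2-SVP in the gas phase.

How far apart do the two zeros lie? Counted from the complex of the two partners the barrier in electronic energy at B3LYP-D3(BJ)/def2-SVP in the gas phase is 6.6 kcal/mol higher than counted from the separated molecules. Keep basis-set superposition in mind: with a double-zeta basis, partners that sit close use each other's basis functions, so the complex and the saddle point both come out a few kcal/mol too low relative to the separated molecules.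

Last, where the step leads. The path shows a reaction energy that comes to -3.6 kcal/mol between the minima at the two ends of the path, in electronic energy at B3LYP-D3(BJ)/def2-SVP in the gas phase. The step closes with a reaction energy that comes to -10.3 kcal/mol between the minima at the two ends of the path, in electronic energy at ωB97M-V/def2-TZVP//B3LYP-D3(BJ)/def2-SVP in the gas phase.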